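In `C=[C:3]([O:2]C)[C:5](C)=[C:9](O)O>>C=[C:3]=[C:5](C)[C:9](O)(O)[O:2]C`, C9-O2 has to be made and C3-O2 has to be broken: what does the barrier of that step come to in two kinds of calculation, and what should I allow for on a next step of its kind?

The steps classed with this one are steps that start from one molecule, taken from two public data sets and computed anew; they share one pattern of bonds with it: a carbon-oxygen bond forms, a carbon-oxygen bond breaks, a carbon-carbon single bond becomes a double bond and a carbon-carbon double bond becomes a single bond. Membership goes by the changing bonds and by which of them share an atom, not by what else the molecule bears; the largest member has 10 non-hydrogen atoms.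

Let us take the reactant atom by atom. It is the open chain `C=[C:3]([O:2]C)[C:5](C)=[C:9](O)O`. O2 is a methoxy oxygen: it carries a methyl group and is singly bonded to C3. C3 also has a double bond to a terminal methylene carbon and a single bond to C5. C5 carries a methyl group and has a double bond to C9, and C9 bears two hydroxy groups. The methoxy group passes from C3 to C9 in this one step. Along with the two bonds you named, C9-C5 drops to a single bond and C3-C5 rises to a double bond. At the saddle point the reacting atoms O2, C3, C5 and C9 form a ring of four atoms. The product is `C=[C:3]=[C:5](C)[C:9](O)(O)[O:2]C`. New in it are two adjacent double bonds, running from the methylene carbon through C3 to C5, with no oxygen left on C3, and a saturated C9 bearing three oxygens.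

Both barriers are electronic energies in the gas phase, counted from the minimum at the reactant end of the path, on geometries from B3LYP-D3(BJ)/def2-SVP. The barrier of this step: 72.9 kcal/mol at B3LYP-D3(BJ)/def2-SVP; 69.9 kcal/mol at ωB97M-V/def2-TZVP; the move, -3.0 kcal/mol. The 302 steps of its class computed alike show +0.7 kcal/mol in the median for that change, eight of ten between -1.5 kcal/mol and +4.4 kcal/mol: this step lies under the lower end of that span. Here the allowance outweighs the class's median move, +0.7 kcal/mol; the barrier at ωB97M-V/def2-TZVP of a next step computed alike is estimated by its barrier at B3LYP-D3(BJ)/def2-SVP with the class's median added, give or take 3.7 kcal/mol: of the steps counted, eight of ten or more bear that out. With nothing added this step's barrier at B3LYP-D3(BJ)/def2-SVP lies 3.0 kcal/mol from the one at ωB97M-V/def2-TZVP; the class's median brings it to 73.6 kcal/mol, which is 3.7 kcal/mol off: within the allowance; on this step the median added makes the miss larger, not smaller; the allowance is the greater distance from the median to an end of the span, so a step past the end nearer the median may still lie within it. This step belongs to the 302 steps counted.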